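`C[CH3:9].N=[C:7]=[N:4]C=O`

Which bonds have to be made and broken? Keep your eye on C9-C7, N4-H9 and C9-H9 as you read the reaction: `C[CH3:9].N=[C:7]=[N:4]C=O>>[H]/N=[C:7](/[NH:4]C=O)[CH2:9]C`. The steps of one class all share one pattern of changing bonds between the same elements; in this step a carbon-carbon bond forms, a hydrogen-nitrogen bond forms, a carbon-hydrogen bond breaks and a carbon-nitrogen double bond becomes a single bond; the members are steps that start from two molecules, taken from a public data set and computed anew. For the class it counts which bonds change and which of them share an atom, nothing else in the molecules; no member has more than 10 non-hydrogen atoms. What do you have on the left? You have two neutral molecules. One is ethane, and C9 is one of its two carbons: it bears a methyl group, two further hydrogens and H9. The other is a carbodiimide. Its C7 stands between two nitrogens with a double bond to each; one is N4, which carries a formyl group, and the other is an unlabelled nitrogen with a single hydrogen on it. What has to happen at these atoms? C9-H9 breaks and N4-H9 forms, which hands H9 from carbon to nitrogen. C9-C7 forms, joining the ethane carbon to the central carbon of the other molecule. N4-C7 drops to a single bond. How do the reacting atoms stand at the saddle point? C9, H9, N4 and C7 form a ring of four atoms there. And what is new in the product? C7 now bears an ethyl group through C9, and N4 now bears the former H9 beside its formyl group. In this class two molecules meet at the saddle point; level, geometries and harmonic frequencies: B3LYP-D3(BJ)/def2-SVP, gas phase; both barriers count from the separated molecules. The zero-point energy is the vibrational energy left at absolute zero; the saddle point's share less the starting point's is added to the electronic barrier. This step's barrier is 69.5 kcal/mol in electronic energy and 67.4 kcal/mol with zero-point energy: a correction of -2.1 kcal/mol. 75 of this class's steps give a median correction of -1.8 kcal/mol; their middle four fifths span -2.5 kcal/mol to -0.5 kcal/mol; the step told here lies inside that range. With 1.8 kcal/mol taken off, the electronic barrier met the barrier with zero-point energy within 1.3 kcal/mol in at least four of five counted steps; the same serves for a further step of the class. Here: 67.7 kcal/mol with the median correction, 67.4 kcal/mol by the calculation: 0.3 kcal/mol apart, inside the margin.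

How often such an estimate holds was counted on some computed cases of the class; for further cases it may hold less often.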